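The bonds to be made and broken in `COC(=O)C[C:2](C)([CH3:7])[S@:6](C)=[O:1]>>COC(=O)C[C:2](C)=[CH2:7].C[S:6][OH:1]` are H7-O1, which forms, and H7-C7 and C2-S6, which break. The step drawn here, read from left to right, is a sulfoxide syn elimination. The reactant is a methyl ester whose chain runs through one methylene group to C2, a quaternary carbon. C2 carries that methylene group, two methyl groups, one of which is C7, and the sulfur atom S6. S6 is a stereocentre with the configuration drawn, and it bears O1, a methyl group and C2. H7 is one of the three hydrogens on C7, and O1 carries no hydrogen in the reactant. The step gives two molecules. In the unsaturated ester `[CH2:7]=[C:2](C)CC(=O)OC`, C7-C2 rises to a double bond, and C7 is now a methylene end. The other product, `C[S:6][OH:1]`, is methanesulfenic acid, in which S6-O1 drops to a single bond, with the former H7 on O1 and with S6 bonded to its methyl group and O1, which leaves it no longer a stereocentre. Electronic energies in the gas phase, barriers from the reactant at its lowest located minimum; both levels on geometries from B3LYP-D3(BJ)/def2-SVP. This step's barrier reads 24.3 kcal/mol at B3LYP-D3(BJ)/def2-SVP and 35.6 kcal/mol at ωB97M-V/def2-TZVP, a move by +11.3 kcal/mol. That move has a median of +12.1 kcal/mol in its class (121 steps computed alike) and runs from +10.0 kcal/mol to +14.5 kcal/mol in eight of ten: this step lies inside that span. What carries over to a next step computed alike is the barrier at B3LYP-D3(BJ)/def2-SVP plus the class's median, with an allowance of 2.4 kcal/mol, as an estimate of the barrier at ωB97M-V/def2-TZVP: in eight of ten cases or more a counted step stayed within the allowance. By themselves this step's two barriers differ by 11.3 kcal/mol; adding the median gives 36.4 kcal/mol and leaves 0.8 kcal/mol: within the allowance. The 121 steps counted do not include this step.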